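What sits on the reacting atoms? Read it off the drawing, `O=C1CC[N+:4](=[CH2:3])[N-:7]1.COC(=O)[CH:8]=[CH2:2]>>COC(=O)[C@@H:8]1[CH2:3][N:4]2CCC(=O)[N:7]2[CH2:2]1`: N7 carries the negative charge and bears a ring carbonyl group, N4 carries the positive charge, and C8 bears a methyl ester group. The step drawn here, read from left to right, is a 1,3-dipolar cycloaddition of an azomethine imine to an alkene. Now take the left side one molecule at a time. The first is built on a five-membered ring that holds two adjacent nitrogens and a carbonyl group. In this molecule N4 is double-bonded to C3, an exocyclic methylene carbon, and single-bonded to N7. The second molecule is methyl acrylate: C8 also holds one hydrogen, and C2 is the terminal methylene carbon, double-bonded to C8. What do you find on the right? You find one molecule in which two five-membered rings share a nitrogen-nitrogen bond. Which bonds are new? C3-C8 forms, and N7-C2 forms. Which are gone? C3-N4 drops to a single bond, and C8-C2 drops to a single bond. And the charges? N4 and N7 are neutral in the product, each with three single bonds. C8 stands in the new ring between C3 and C2, and it is drawn as a stereocentre. Electronic energies in the gas phase are used throughout; the geometries come from B3LYP-D3(BJ)/def2-SVP and stay the same at both levels; each reaction energy is taken between the separate, relaxed molecules of the two sides. This step's reaction energy reads -42.6 kcal/mol at B3LYP-D3(BJ)/def2-SVP and -33.2 kcal/mol at B3LYP-D3(BJ)/def2-TZVP, a shift of +9.4 kcal/mol. For this class (494 counted steps), the shift has a median of +9.0 kcal/mol, eight of ten from +8.1 kcal/mol to +10.1 kcal/mol; this step is among those counted and lies inside that span. For a further step of this class, add 9.0 kcal/mol to the value at B3LYP-D3(BJ)/def2-SVP, and the result estimates that step's reaction energy at B3LYP-D3(BJ)/def2-TZVP, allowing 1.1 kcal/mol, as far as that span reaches from the median; the margin is on the shift between the two levels alone, not on how accurate either level is. On this step: -42.6 kcal/mol plus 9.0 kcal/mol gives -33.6 kcal/mol; the value computed at B3LYP-D3(BJ)/def2-TZVP is -33.2 kcal/mol; the two values lie 0.4 kcal/mol apart, inside the margin; without the median shift the two values lie 9.4 kcal/mol apart. With the geometries unchanged, a better level, ωB97M-V/def2-TZVP, gives this step a reaction energy of -44.6 kcal/mol.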